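`CC(=O)N1[CH2:8][CH:3]=[C:2](c2cccc(C(F)(F)F)c2)[CH2:4]1`

The two carbons that lose hydrogen, C8 and C4, are both bonded to the ring nitrogen, and that nitrogen carries an acetyl group. C4 is also bonded to C2, the ring carbon that bears an aryl ring with a trifluoromethyl group, while C8 is bonded to C3, which bears one hydrogen. C2 and C3 are joined by the one ring double bond of the reactant as drawn. The reaction is `CC(=O)N1[CH2:8][CH:3]=[C:2](c2cccc(C(F)(F)F)c2)[CH2:4]1>>CC(=O)n1[cH:8][cH:3][c:2](-c2cccc(C(F)(F)F)c2)[cH:4]1.[H][H]`. The step drawn here, read from left to right, is a loss of dihydrogen from a five-membered ring (a 1,4-elimination across the ring). Reading the two sides, C8-H8 and C4-H4 break and H8-H4 forms. Within the five-membered ring, C8-C3 and C2-C4 rise to double bonds and C3-C2 drops to a single bond. The saddle point of this step and the minima on both sides were optimised at B3LYP-D3(BJ)/def2-SVP in the gas phase; every other level here is a single point on those geometries. How high does the saddle point stand at the geometry's own level? How far does that number differ at the other levels, and what reaction energy goes with each? Unless the sentence names something else, read every energy as electronic energy at B3LYP-D3(BJ)/def2-SVP in the gas phase and every barrier as measured from the minimum at the reactant end of the path. On the optimised structures the calculation finds a barrier of 58.0 kcal/mol at B3LYP-D3(BJ)/def2-SVP in the gas phase, in electronic energy, above the minimum at the reactant end of the path. The step as drawn comes with a 14.7 kcal/mol reaction energy at B3LYP-D3(BJ)/def2-SVP in the gas phase, in electronic energy, between the minima at the two ends of the path. The single point that keeps the basis set of the geometry's level is taken up next. It yields a barrier of 62.1 kcal/mol at ωB97X-D/def2-SVP//B3LYP-D3(BJ)/def2-SVP in the gas phase, in electronic energy, above the minimum at the reactant end of the path. For the step as drawn, that single point gives an 18.2 kcal/mol reaction energy at ωB97X-D/def2-SVP//B3LYP-D3(BJ)/def2-SVP in the gas phase, in electronic energy, between the minima at the two ends of the path. Set against B3LYP-D3(BJ)/def2-SVP, ωB97X-D/def2-SVP//B3LYP-D3(BJ)/def2-SVP raises the barrier, counted from the minimum at the reactant end of the path, by 4.1 kcal/mol; both barriers are in electronic energy in the gas phase. The remaining single point differs from the geometry's level in both functional and basis set. Its result for the saddle point is a barrier of 62.1 kcal/mol at M06-2X/6-311+G(d,p)//B3LYP-D3(BJ)/def2-SVP in the gas phase, in electronic energy, above the minimum at the reactant end of the path. The step as drawn then comes with a 15.2 kcal/mol reaction energy at M06-2X/6-311+G(d,p)//B3LYP-D3(BJ)/def2-SVP in the gas phase, in electronic energy, between the minima at the two ends of the path. Set against B3LYP-D3(BJ)/def2-SVP, M06-2X/6-311+G(d,p)//B3LYP-D3(BJ)/def2-SVP raises the barrier, counted from the minimum at the reactant end of the path, by 4.1 kcal/mol; both barriers are in electronic energy in the gas phase.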